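I start with the drawing: `C[C:5](C)=[C:4]=O.C[C:8]#[C:3]C#N>>C[C:5]1(C)[C:4](=O)[C:3](C#N)=[C:8]1C`. C5 carries two methyl groups and is double-bonded to C4, and C4 carries the oxygen. On the other partner, C8 carries a methyl group and C3 carries the cyano group, with a triple bond between these two carbons. Two bonds must form: C5-C8 and C4-C3. C5-C4 drops to a single bond. C3-C8 ends as a double bond. The drawn product holds a four-membered ring.

The step drawn here, read from left to right, is a [2+2] cycloaddition of a ketene with an alkyne to a cyclobutenone.

How high is the climb to the saddle point? Does that height stay one number when I change the kind of energy, the level or the medium? I need a convention, and I fix it now. Barriers are counted from the separated molecules; unless something else is named they are given in electronic energy, in the gas phase, at ωB97M-V/def2-TZVP//B3LYP-D3(BJ)/def2-SVP.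

I take the bare electronic energy to begin with. The calculation gives a barrier of 31.7 kcal/mol in electronic energy above the separated molecules at ωB97M-V/def2-TZVP//B3LYP-D3(BJ)/def2-SVP in the gas phase. Now I add zero-point energy, and I reach a barrier of 31.8 kcal/mol in electronic energy with zero-point energy above the separated molecules at ωB97M-V/def2-TZVP//B3LYP-D3(BJ)/def2-SVP in the gas phase. Enthalpy is next, and I read a barrier of 31.4 kcal/mol in enthalpy above the separated molecules at ωB97M-V/def2-TZVP//B3LYP-D3(BJ)/def2-SVP in the gas phase. Then comes the harmonic form of free energy, with a barrier of 42.5 kcal/mol in free energy (harmonic, 1 atm) above the separated molecules at ωB97M-V/def2-TZVP//B3LYP-D3(BJ)/def2-SVP in the gas phase.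

The low modes are my next stop. The treatment after Grimme gives each vibration an entropy between that of a harmonic oscillator and that of a free rotor, closer to the rotor the softer the vibration, while zero-point energy and enthalpy stay harmonic. That treatment yields a barrier of 43.2 kcal/mol in free energy (low modes after Grimme, 1 atm) above the separated molecules at ωB97M-V/def2-TZVP//B3LYP-D3(BJ)/def2-SVP in the gas phase.

I move to the other standard state. The harmonic form stands at a barrier of 40.6 kcal/mol in free energy (harmonic, 1 M) above the separated molecules at ωB97M-V/def2-TZVP//B3LYP-D3(BJ)/def2-SVP in the gas phase. The low-mode form comes to a barrier of 41.3 kcal/mol in free energy (low modes after Grimme, 1 M) above the separated molecules at ωB97M-V/def2-TZVP//B3LYP-D3(BJ)/def2-SVP in the gas phase.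

Now I hold the geometries and change the level. On the geometries optimised at B3LYP-D3(BJ)/def2-SVP, the saddle point's and those of the minima on both sides, the barrier in electronic energy above the separated molecules in the gas phase comes to 26.4 kcal/mol at B3LYP-D3(BJ)/def2-SVP, 31.9 kcal/mol at B3LYP/6-31G(d), 25.0 kcal/mol at B3LYP-D3(BJ)/6-31G(d), 32.0 kcal/mol at ωB97X-D/def2-TZVP and 31.7 kcal/mol at ωB97M-V/def2-TZVP. I take the shifts one at a time. To begin, set against B3LYP-D3(BJ)/def2-SVP, B3LYP/6-31G(d)//B3LYP-D3(BJ)/def2-SVP raises the barrier, counted from the separated molecules, by 5.5 kcal/mol, both in electronic energy in the gas phase. Next, set against B3LYP-D3(BJ)/def2-SVP, B3LYP-D3(BJ)/6-31G(d)//B3LYP-D3(BJ)/def2-SVP lowers the barrier, counted from the separated molecules, by 1.4 kcal/mol, both in electronic energy in the gas phase. Then, set against B3LYP-D3(BJ)/def2-SVP, ωB97X-D/def2-TZVP//B3LYP-D3(BJ)/def2-SVP raises the barrier, counted from the separated molecules, by 5.6 kcal/mol, both in electronic energy in the gas phase.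

The medium is my final question. With the first continuum, going from the gas phase to a conductor-like polarizable continuum model of acetonitrile at B3LYP-D3(BJ)/def2-SVP, in electronic energy, lowers the barrier, counted from the separated molecules, by 2.9 kcal/mol. Beside it, going from the gas phase to the SMD (solvation model based on density) continuum model of acetonitrile at B3LYP-D3(BJ)/def2-SVP, in electronic energy, lowers the barrier, counted from the separated molecules, by 2.8 kcal/mol. Then I change the solvent, and going from the gas phase to a conductor-like polarizable continuum model of toluene at B3LYP-D3(BJ)/def2-SVP, in electronic energy, lowers the barrier, counted from the separated molecules, by 1.4 kcal/mol. With the second model, going from the gas phase to the SMD (solvation model based on density) continuum model of toluene at B3LYP-D3(BJ)/def2-SVP, in electronic energy, moves the barrier, counted from the separated molecules, by 0.8 kcal/mol, which counts as about the same.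

Where does the step lead? The step shows a -39.0 kcal/mol reaction energy in electronic energy between the minima at the two ends of the path at B3LYP-D3(BJ)/def2-SVP in the gas phase. The path also has a -41.2 kcal/mol reaction energy in electronic energy between the minima at the two ends of the path at ωB97M-V/def2-TZVP//B3LYP-D3(BJ)/def2-SVP in the gas phase.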